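`CC(=O)OC[C:5]1([F:1])[N:6]=[N:7]1`

The reacting carbon C5 carries a fluorine, F1, and a methylene group whose oxygen holds an acetyl group, and it shares a three-membered ring with N6 and N7: `CC(=O)OC[C:5]1([F:1])[N:6]=[N:7]1>>CC(=O)OC[C:5][F:1].[N:6]#[N:7]`. The step drawn here, read from left to right, is a loss of dinitrogen from a diazirine to a carbene. In the reactant, `CC(=O)OC[C:5]1([F:1])[N:6]=[N:7]1`, C5 has four bonds, and each ring nitrogen bears only C5 and its nitrogen partner. Two bonds break, C5-N6 and C5-N7, both at the same carbon. N6 and N7 leave as one molecule, `N#N`, and the link between them, drawn double in the ring, is drawn triple in that molecule. In the other product, `CC(=O)OC[C:5][F:1]`, C5 now bears two bonds, one to F1 and one to the methylene carbon. The geometries come from B3LYP-D3(BJ)/def2-SVP; the barriers, electronic energies in the gas phase, count from the reactant at its lowest located minimum. The barrier of this step: 36.6 kcal/mol at M06-2X/def2-TZVP; 34.4 kcal/mol at ωB97M-V/def2-TZVP; the move, -2.2 kcal/mol. In its class, 106 steps computed alike, the same change comes to -2.1 kcal/mol in the median and to between -2.4 kcal/mol and -1.8 kcal/mol in eight of ten: this step lies inside that span. Take what M06-2X/def2-TZVP gives for the barrier of a next step computed alike, add the class's median, and the result estimates the ωB97M-V/def2-TZVP barrier within an allowance of 0.3 kcal/mol: in eight of ten cases or more a counted step stayed within the allowance. By themselves this step's two barriers differ by 2.2 kcal/mol; the sum comes to 34.5 kcal/mol with the median, 0.1 kcal/mol away: within the allowance. This step is one of the 106 steps counted.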